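The forecaster had the drawn structures, the list of bonds that change, the level and the medium, and it had no number from the calculation: no energy, no length, no bond order. The reaction as drawn is `CC(C)C[C:8](=O)[O:9]/[C:7](C)=[N:4]/C>>CC(C)C[C:8](=O)[N:4](C)[C:7](C)=[O:9]`. The step drawn here, read from left to right, is a Mumm rearrangement. On the left, N4 is double-bonded to C7 and carries a methyl group. C7 also bears a methyl group and is singly bonded to O9, and O9 links it to C8, which holds a carbonyl oxygen and the isobutyl chain. On the right, N4 is bonded to both C7 and C8 and keeps its methyl group, while O9 has become a carbonyl oxygen on C7. So N4-C8 forms, O9-C8 breaks, C7-O9 rises to a double bond and C7-N4 drops to a single bond, in the same step.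

The forecaster pictured the lone pair of N4 swinging onto C8 as O9 let go of C8. It reasoned that the cyclic arrangement of these atoms around C7 would force poor overlap. It also reasoned that an isolated molecule would have nothing to shuttle charge. The forecaster concluded that these two burdens would dominate the barrier even though the step should release energy. It expected N4-C8 and O9-C8 to be partial bonds of comparable development at the transition state, and it guessed a length for each. The forecaster concluded that the transition state would be central because the cyclic geometry should demand two well-developed partial bonds.

The question of energy comes first. Energies are given in electronic energy with zero-point energy at ωB97M-V/def2-TZVP//B3LYP-D3(BJ)/def2-SVP in the gas phase, unless something else is named, and a barrier is counted from the minimum at the reactant end of the path. The overall step comes with a reaction energy of -17.8 kcal/mol in electronic energy with zero-point energy between the minima at the two ends of the path at ωB97M-V/def2-TZVP//B3LYP-D3(BJ)/def2-SVP in the gas phase. Reaching the transition state takes a 16.0 kcal/mol barrier in electronic energy with zero-point energy above the minimum at the reactant end of the path at ωB97M-V/def2-TZVP//B3LYP-D3(BJ)/def2-SVP in the gas phase. The blind forecast of 28.0 kcal/mol for the barrier in electronic energy with zero-point energy above the minimum at the reactant end of the path at ωB97M-V/def2-TZVP//B3LYP-D3(BJ)/def2-SVP in the gas phase came out 12.0 kcal/mol too high.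

Next comes the motion across the top of the path. The optimised transition state has a single imaginary frequency of 353i cm-1. Of the stretching of the two forming and breaking bonds in the imaginary mode, N4-C8 makes up 45%. Of the stretching of the two forming and breaking bonds in the imaginary mode, O9-C8 makes up 55%. The new bond ends with an N4-C8 distance of 1.43 Å at the product end of the path, and the transition state has an N4-C8 distance of 1.90 Å at the transition state. The forecast of 1.75 Å for N4-C8 came out 0.15 Å too short, which counts as a hit. The path starts with an O9-C8 distance of 1.39 Å at the reactant end of the path, and the transition state has an O9-C8 distance of 1.76 Å at the transition state. For this second distance, the forecast of 1.85 Å for O9-C8 came out 0.09 Å too long, which counts as a hit.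

How far have the bonds changed in electronic terms? Bond orders are Wiberg bond orders in the IAO basis and charges are IAO charges, at B3LYP-D3(BJ)/def2-SVP. The two bonds of the exchange at C8 show a bond order of 0.43 for N4-C8 at the transition state and a bond order of 0.48 for O9-C8. The two bonds at C7 show a bond order of 1.29 for C7-O9 and a bond order of 1.56 for C7-N4. O9 starts with a charge of -0.33 e on O9 at the reactant end of the path and holds a charge of -0.44 e on O9 at the transition state. N4 starts with a charge of -0.33 e on N4 at the reactant end of the path and holds a charge of -0.28 e on N4 at the transition state. C8 starts with a charge of 0.53 e on C8 at the reactant end of the path and holds a charge of 0.50 e on C8 at the transition state. N4-C8 has made 39% of its change in bond order, and O9-C8 has made 51% of its change in bond order. On average the two forming and breaking bonds stand at 45% of their change in bond order. On the place of the saddle point along the path, the blind forecast that the transition state would be central holds: the transition state is central.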